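`C/[N+:3]([O-:5])=[CH:1]/C1CC1.CO[C:2]#[C:4]C`

Take nothing on trust, and begin by counting atoms. The ring in which the bonds change holds five of them: C1, C2, C4, O5 and N3. The reaction as drawn is `C/[N+:3]([O-:5])=[CH:1]/C1CC1.CO[C:2]#[C:4]C>>CO[C:2]1=[C:4](C)[O:5][N:3](C)[C@H:1]1C1CC1`. As drawn, from left to right, this step is a 1,3-dipolar cycloaddition of a nitrone to an alkyne.

Read the left side atom by atom. C1 carries one hydrogen and the cyclopropyl ring, and a double bond joins it to N3. N3 carries a methyl group and O5; it bears the formal positive charge, and O5 bears the formal negative charge. In the other molecule, C2 carries the methoxy group, C4 carries a methyl group, and a triple bond joins the two.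

Now read the right side with the same care. C1 is bonded to C2, O5 is bonded to C4, and N3 stands in the new ring between C1 and O5. Two bonds form: C1-C2 and O5-C4. C1-N3 drops to a single bond. A double bond joins C2 and C4 on this side, and the formal charges on N3 and O5 are gone. C1 keeps its hydrogen and its cyclopropyl ring, and it is drawn with a defined configuration. The methoxy group and both methyl groups stay on the atoms that carried them on the left.

A number deserves trust only once its terms are plain: the level is B3LYP-D3(BJ)/def2-SVP in the gas phase, the energies are given in electronic energy and a barrier is counted from the complex of the two partners, unless something else is named. Likewise, charges are IAO charges and bond orders are Wiberg bond orders in the IAO basis.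

Where on the way does the transition state stand? The transition state comes at 37% of the stretch of the path in which the bonds change. And how high is it? The climb comes out as a 17.6 kcal/mol barrier at B3LYP-D3(BJ)/def2-SVP in the gas phase, in electronic energy, above the complex of the two partners. Beside it stands a 20.1 kcal/mol barrier at ωB97M-V/def2-TZVP//B3LYP-D3(BJ)/def2-SVP in the gas phase, in electronic energy, above the complex of the two partners. How far have the forming bonds come at that point? At the transition state the two forming bonds stand, on average, at 30% of their change in bond order; under 40% counts as early and over 60% as late, so it is early; the per cent of the stretch measures something else, the place on the way. The path has a single stage.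

What separates C1 from C2, and O5 from C4, beyond the saddle point? At 52% of the stretch of the path in which the bonds change, the electronic energy at B3LYP-D3(BJ)/def2-SVP in the gas phase is 13.8 kcal/mol above the complex of the two partners, with C1-C2 at 1.94 Å (bond order 0.56), O5-C4 at 2.10 Å (0.44). And how close do those same atoms stand at the next point worth checking? At 97% of that stretch the energy is -27.6 kcal/mol, with C1-C2 at 1.55 Å (bond order 0.93), O5-C4 at 1.52 Å (0.91). The path goes on beyond the point at 97% of that stretch: the energy there is still 14.1 kcal/mol above the minimum at the product end of the path. The calculation gives a reaction energy of -41.7 kcal/mol at B3LYP-D3(BJ)/def2-SVP in the gas phase, in electronic energy, between the minima at the two ends of the path.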